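`CC(=O)c1ccc([C@H:4]2[CH2:7][C:8](=O)[O:9]2)cc1`

A: Two bonds have to break, C7-C8 and C4-O9. C7-C4 rises to a double bond, and O9-C8 rises to a double bond. The four-membered ring of `CC(=O)c1ccc([C@H]2CC(=O)O2)cc1` opens, and the two pieces that leave are `C=Cc1ccc(C(C)=O)cc1` and `O=C=O`.

B: Where do the structures of this step come from?

A: The saddle point and the minima on both sides were optimised at B3LYP-D3(BJ)/def2-SVP. Every other level is a single point on those geometries.

B: Then three things are open. How high is the barrier at the level of the geometries? How far does that number differ from level to level? And what becomes of the reaction energy?

A: One convention for all that follows: barriers are counted from the reactant at its lowest located minimum; unless something else is named they are given in electronic energy, in the gas phase, at B3LYP-D3(BJ)/def2-SVP. For the opening of this ring, the calculation finds a barrier in electronic energy above the reactant at its lowest located minimum at B3LYP-D3(BJ)/def2-SVP in the gas phase that comes to 33.3 kcal/mol.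

B: Now the single points, one functional after another, and one basis set after another where a functional appears twice.

A: The list starts with a barrier in electronic energy above the reactant at its lowest located minimum at B3LYP/6-31G(d)//B3LYP-D3(BJ)/def2-SVP in the gas phase that comes to 33.4 kcal/mol. Next comes a barrier in electronic energy above the reactant at its lowest located minimum at PBE0-D3(BJ)/def2-SVP//B3LYP-D3(BJ)/def2-SVP in the gas phase that comes to 39.0 kcal/mol.

B: And the pair of levels that share a functional?

A: That pair opens with a barrier in electronic energy above the reactant at its lowest located minimum at M06-2X/6-311+G(d,p)//B3LYP-D3(BJ)/def2-SVP in the gas phase that comes to 40.5 kcal/mol. Its partner brings a barrier in electronic energy above the reactant at its lowest located minimum at M06-2X/def2-TZVP//B3LYP-D3(BJ)/def2-SVP in the gas phase that comes to 40.9 kcal/mol.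

B: One level remains.

A: It yields a barrier in electronic energy above the reactant at its lowest located minimum at ωB97M-V/def2-TZVP//B3LYP-D3(BJ)/def2-SVP in the gas phase that comes to 40.3 kcal/mol.

B: Turn to the two sides of the step, with the ring on the left and the two separate molecules on the right. What is the energy of the whole change, level by level?

A: At the level of the geometries, the ring opening has a reaction energy of -11.8 kcal/mol in electronic energy between the separate, relaxed molecules of the two sides at B3LYP-D3(BJ)/def2-SVP in the gas phase. The single points, in the order as before, begin with a reaction energy of -13.1 kcal/mol in electronic energy between the separate, relaxed molecules of the two sides at B3LYP/6-31G(d)//B3LYP-D3(BJ)/def2-SVP in the gas phase. Then there is a reaction energy of -4.6 kcal/mol in electronic energy between the separate, relaxed molecules of the two sides at PBE0-D3(BJ)/def2-SVP//B3LYP-D3(BJ)/def2-SVP in the gas phase. The shared functional contributes a reaction energy of -10.9 kcal/mol in electronic energy between the separate, relaxed molecules of the two sides at M06-2X/6-311+G(d,p)//B3LYP-D3(BJ)/def2-SVP in the gas phase, and also a reaction energy of -11.6 kcal/mol in electronic energy between the separate, relaxed molecules of the two sides at M06-2X/def2-TZVP//B3LYP-D3(BJ)/def2-SVP in the gas phase. The list closes with a reaction energy of -9.9 kcal/mol in electronic energy between the separate, relaxed molecules of the two sides at ωB97M-V/def2-TZVP//B3LYP-D3(BJ)/def2-SVP in the gas phase.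

B: Back to the saddle point. How far does each single point stand from the level of the geometries, taken in that order?

A: For the opening entry, set against B3LYP-D3(BJ)/def2-SVP, B3LYP/6-31G(d)//B3LYP-D3(BJ)/def2-SVP moves the barrier, counted from the reactant at its lowest located minimum, by 0.1 kcal/mol, which counts as about the same, both in electronic energy in the gas phase. For the second entry, set against B3LYP-D3(BJ)/def2-SVP, PBE0-D3(BJ)/def2-SVP//B3LYP-D3(BJ)/def2-SVP raises the barrier, counted from the reactant at its lowest located minimum, by 5.8 kcal/mol, both in electronic energy in the gas phase.

B: And the pair?

A: Taking the pair in turn, set against B3LYP-D3(BJ)/def2-SVP, M06-2X/6-311+G(d,p)//B3LYP-D3(BJ)/def2-SVP raises the barrier, counted from the reactant at its lowest located minimum, by 7.3 kcal/mol, both in electronic energy in the gas phase. For its partner, set against B3LYP-D3(BJ)/def2-SVP, M06-2X/def2-TZVP//B3LYP-D3(BJ)/def2-SVP raises the barrier, counted from the reactant at its lowest located minimum, by 7.7 kcal/mol, both in electronic energy in the gas phase.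

B: And the remaining level?

A: There, set against B3LYP-D3(BJ)/def2-SVP, ωB97M-V/def2-TZVP//B3LYP-D3(BJ)/def2-SVP raises the barrier, counted from the reactant at its lowest located minimum, by 7.0 kcal/mol, both in electronic energy in the gas phase.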